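`CO[C:6]([CH:3]=[CH2:1])=[CH2:5].O=C1C=CC(=O)[CH:9]=[C:4]1Br`

Student: How far does the barrier of this ring-forming step differ from one level of theory to the next?

Tutor: Begin with the ring of atoms in which the bonds change. At the saddle point six reacting atoms form that ring: C1, C3, C6 and C5 from the diene `[CH2:1]=[CH:3][C:6](=[CH2:5])OC`, and C4 and C9 from its partner `O=C1C=CC(=O)[C:4](Br)=[CH:9]1`. Now read the drawings. In the diene, C1 is doubly bonded to C3, and C6, which carries the methoxy group, is doubly bonded to C5. In the partner, C4 carries the bromine and is doubly bonded to C9. Two new bonds form: C1-C4 and C5-C9. C3-C6 rises to a double bond, and C1-C3, C6-C5 and C4-C9 each drop to a single bond. The product is `COC1=CC[C@]2(Br)C(=O)C=CC(=O)[C@@H]2C1`, with a new six-membered ring.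

The calculation optimised this endo saddle point and the minima on both sides at B3LYP-D3(BJ)/def2-SVP. Every other level is a single point on those geometries. What does each level give for the barrier? What does each give for the reaction energy? And how far does each barrier stand from the one at the geometry's own level?

For all that comes next, energies are given in electronic energy at B3LYP-D3(BJ)/def2-SVP in the gas phase, unless something else is named, and a barrier is counted from the separated molecules. The geometry's own level gives a 4.8 kcal/mol barrier in electronic energy above the separated molecules at B3LYP-D3(BJ)/def2-SVP in the gas phase. The first single point gives a 2.4 kcal/mol barrier in electronic energy above the separated molecules at PBE0-D3(BJ)/def2-SVP//B3LYP-D3(BJ)/def2-SVP in the gas phase. Next comes an 8.7 kcal/mol barrier in electronic energy above the separated molecules at ωB97X-D/def2-SVP//B3LYP-D3(BJ)/def2-SVP in the gas phase. With another basis set, the step has a 13.0 kcal/mol barrier in electronic energy above the separated molecules at ωB97X-D/def2-TZVP//B3LYP-D3(BJ)/def2-SVP in the gas phase. A further functional gives a 12.8 kcal/mol barrier in electronic energy above the separated molecules at ωB97M-V/def2-TZVP//B3LYP-D3(BJ)/def2-SVP in the gas phase. The last level yields a 12.5 kcal/mol barrier in electronic energy above the separated molecules at M06-2X/def2-TZVP//B3LYP-D3(BJ)/def2-SVP in the gas phase.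

Now the two sides of the step, in the same order. The geometry's own level gives a -45.3 kcal/mol reaction energy in electronic energy between the separate, relaxed molecules of the two sides at B3LYP-D3(BJ)/def2-SVP in the gas phase. Then comes a -55.2 kcal/mol reaction energy in electronic energy between the separate, relaxed molecules of the two sides at PBE0-D3(BJ)/def2-SVP//B3LYP-D3(BJ)/def2-SVP in the gas phase. The next single point gives a -52.6 kcal/mol reaction energy in electronic energy between the separate, relaxed molecules of the two sides at ωB97X-D/def2-SVP//B3LYP-D3(BJ)/def2-SVP in the gas phase. After it stands a -44.6 kcal/mol reaction energy in electronic energy between the separate, relaxed molecules of the two sides at ωB97X-D/def2-TZVP//B3LYP-D3(BJ)/def2-SVP in the gas phase. The calculation then has a -46.9 kcal/mol reaction energy in electronic energy between the separate, relaxed molecules of the two sides at ωB97M-V/def2-TZVP//B3LYP-D3(BJ)/def2-SVP in the gas phase. The last entry is a -43.7 kcal/mol reaction energy in electronic energy between the separate, relaxed molecules of the two sides at M06-2X/def2-TZVP//B3LYP-D3(BJ)/def2-SVP in the gas phase.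

Finally, take each barrier against the reference, level by level.

Set against B3LYP-D3(BJ)/def2-SVP, PBE0-D3(BJ)/def2-SVP//B3LYP-D3(BJ)/def2-SVP lowers the barrier, counted from the separated molecules, by 2.4 kcal/mol, both in electronic energy in the gas phase. Going on, set against B3LYP-D3(BJ)/def2-SVP, ωB97X-D/def2-SVP//B3LYP-D3(BJ)/def2-SVP raises the barrier, counted from the separated molecules, by 3.9 kcal/mol, both in electronic energy in the gas phase. With the other basis set, set against B3LYP-D3(BJ)/def2-SVP, ωB97X-D/def2-TZVP//B3LYP-D3(BJ)/def2-SVP raises the barrier, counted from the separated molecules, by 8.3 kcal/mol, both in electronic energy in the gas phase. Then, set against B3LYP-D3(BJ)/def2-SVP, ωB97M-V/def2-TZVP//B3LYP-D3(BJ)/def2-SVP raises the barrier, counted from the separated molecules, by 8.0 kcal/mol, both in electronic energy in the gas phase. And for the last level, set against B3LYP-D3(BJ)/def2-SVP, M06-2X/def2-TZVP//B3LYP-D3(BJ)/def2-SVP raises the barrier, counted from the separated molecules, by 7.7 kcal/mol, both in electronic energy in the gas phase.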